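`[F:9][C:5][F:6].CC(=O)C(C)(C)[C:4]#[CH:3]`

Keep your eye on three bonds, C5-C3, C5-C4 and C3-C4, as you read this reaction: `[F:9][C:5][F:6].CC(=O)C(C)(C)[C:4]#[CH:3]>>CC(=O)C(C)(C)[C:4]1=[CH:3][C@@:5]1([F:9])[F:6]`. The step drawn here, read from left to right, is an addition of a singlet carbene to an alkyne (a cyclopropene forms).

Take the left side one molecule at a time. What is `[F:9][C:5][F:6]`? It is difluorocarbene, and its carbon is C5, with F9 and F6 as its two fluorines. You should note that this carbon is drawn with two bonds and no charge. And what is `[CH:3]#[C:4]C(C)(C)C(C)=O`? It is a terminal alkyne that also holds a ketone. C3 is the end carbon of the triple bond and bears a hydrogen. C4 is the inner carbon of the triple bond, and its substituent is a quaternary carbon carrying two methyl groups and an acetyl group. You have three reacting atoms, then: C3, C4 and C5.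

Now the right side, where you find one molecule, `CC(=O)C(C)(C)[C:4]1=[CH:3][C:5]1([F:9])[F:6]`. What is new there? C5-C3 is a new bond, and C5-C4 is a new bond, each joining the carbene carbon to one alkyne carbon. What is gone? Two bonds form, and the drawing marks none as broken. C3-C4, a triple bond on the left, is a double bond on the right. The ring in this molecule has three atoms, and the double bond lies inside it.

A reaction energy here is the product side's energy less the reactant side's, taken between the separate, relaxed molecules of the two sides; the class is one in which two molecules become one; everything here is at B3LYP-D3(BJ)/def2-SVP in the gas phase, the geometries and harmonic frequencies too; free energies are for ideal gases at 298.15 K, each species at 1 atm. In electronic energy the reaction energy is -58.4 kcal/mol, in free energy -42.7 kcal/mol: this step's correction comes to +15.7 kcal/mol. Two molecules end as one, so free motion has turned into vibration: the entropy term alone comes to +12.7 kcal/mol; the rest of the correction, +3.0 kcal/mol, is zero-point energy and thermal enthalpy. Over 22,021 computed steps of every class in which two molecules become one (up to 28 non-hydrogen atoms), the median of the corrections is +18.1 kcal/mol and four in five fall between +16.1 kcal/mol and +19.7 kcal/mol; where no class is known, add 18.1 kcal/mol to the electronic reaction energy and keep a margin of 2.0 kcal/mol. The margin is too narrow for some kinds of joining, though, whose correction is only about 15 kcal/mol. For the 239 steps counted in this class alone the correction has a median of +16.0 kcal/mol and spans +15.2 kcal/mol to +16.9 kcal/mol in four cases of five; the step told here stands inside that range. On a further step of the class the estimate of the reaction energy in free energy is its electronic reaction energy plus 16.0 kcal/mol, give or take 0.9 kcal/mol (how far that range reaches from its median); a margin here is on the correction alone, not on the reaction energy's own accuracy. For this step the count of molecules alone leads to -40.3 kcal/mol, the calculation to -42.7 kcal/mol: a gap of 2.4 kcal/mol, outside the count's margin of 2.0 kcal/mol. The class's rule yields -58.4 kcal/mol plus 16.0 kcal/mol, that is -42.4 kcal/mol, and leaves 0.3 kcal/mol to the computed -42.7 kcal/mol: inside the class's margin of 0.9 kcal/mol; the nearer estimate is the class's. With the geometries unchanged, a better level, ωB97M-V/def2-TZVP, gives this step an electronic reaction energy of -50.9 kcal/mol.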